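`CC(=O)[C@@H:6]1[CH:1]=[CH:5][CH2:7][O:2][S@:3]1=O`

Which bonds change in this step, and what stands on each of its two sides? As drawn, an acetyl group sits on C6 and an oxygen atom beyond O2 sits on S3, doubly bonded to it, right at the reacting atoms of `CC(=O)[C@@H:6]1[CH:1]=[CH:5][CH2:7][O:2][S@:3]1=O>>CC(=O)/[CH:6]=[CH:1]/[CH:5]=[CH2:7].O=[S:3]=[O:2]`. As drawn, from left to right, this step is a retro-hetero-Diels-Alder loss of sulfur dioxide from a sultine to a diene. The left side is one molecule, the sultine `CC(=O)[C@@H:6]1[CH:1]=[CH:5][CH2:7][O:2][S@:3]1=O`. Its six-membered ring runs through C6, C1, C5, C7, O2 and S3, with a double bond between C1 and C5 and a methylene group at C7. C6 and S3 are both stereocentres, and C6 carries one hydrogen beside its acetyl group. The right side holds two separate molecules: the diene `[CH2:7]=[CH:5]/[CH:1]=[CH:6]/C(C)=O`, an open chain of C6, C1, C5 and C7 with the acetyl group on C6 and a methylene end at C7, and sulfur dioxide `O=[S:3]=[O:2]`, which holds S3, O2 and the other oxygen of S3. Two bonds break, C6-S3 and C7-O2, and the ring opens. C6-C1 rises to a double bond, and C5-C7 rises to a double bond. C1-C5 drops to a single bond. O2-S3 rises to a double bond. The double bond C6-C1 is drawn trans, with the acetyl group and C5 on opposite sides of it. The comparison is of electronic energies in the gas phase; both levels are run on one set of geometries, from B3LYP-D3(BJ)/def2-SVP; a reaction energy is the difference between the separate, relaxed molecules of the two sides. From B3LYP-D3(BJ)/def2-SVP to B3LYP-D3(BJ)/def2-TZVP this step's reaction energy goes from 10.0 kcal/mol to -0.9 kcal/mol; the shift is -10.9 kcal/mol; the two levels give the reaction energy opposite signs. For this class (326 counted steps), the median shift is -10.8 kcal/mol and eight of ten fall between -11.6 kcal/mol and -10.1 kcal/mol; among those counted, this step lies inside that span. Given a further step of the class, take 10.8 kcal/mol off the value at B3LYP-D3(BJ)/def2-SVP, and the result estimates its reaction energy at B3LYP-D3(BJ)/def2-TZVP, give or take 0.8 kcal/mol, as far as that span reaches from the median; the margin is on the shift between the two levels alone, not on how accurate either level is. Worked on this step, 10.0 kcal/mol less 10.8 kcal/mol makes -0.8 kcal/mol; at B3LYP-D3(BJ)/def2-TZVP the calculation gives -0.9 kcal/mol; 0.1 kcal/mol apart, inside the margin. On the same geometries ωB97M-V/def2-TZVP gives this step a reaction energy of +4.1 kcal/mol. Whether the step is uphill or downhill therefore depends on the level.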